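In `O=C1CC[N+:9](=[CH2:1])[N-:7]1.CC(C)O[CH:4]=[CH2:2]>>CC(C)O[C@@H:4]1[CH2:1][N:9]2CCC(=O)[N:7]2[CH2:2]1`, two bonds have to be made, C1-C4 and N7-C2. C1-N9 and C4-C2 are drawn as double bonds in the reactants, and each drops to a single bond in the product. As drawn, from left to right, this step is a 1,3-dipolar cycloaddition of an azomethine imine to an alkene. The left-hand reactant is a five-membered ring built from a carbonyl group, two methylene groups and two adjacent nitrogens. N9 carries the positive formal charge and the exocyclic methylene C1, while N7, bonded to the carbonyl carbon, carries the negative one. The alkene has the isopropoxy group on C4, and C2 is its methylene end. C1 thus bonds to the carbon that bears the oxygen, and N7 bonds to the methylene end. The product has two five-membered rings that share the nitrogen-nitrogen bond.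

The saddle point has the endo shape. It and the minima on both sides were optimised at B3LYP-D3(BJ)/def2-SVP, and every other level is a single point on those geometries. Two questions stand open. How high is the barrier for this one saddle point at each level? And how far does each number differ from the value at the geometry's own level? The setting, unless another is named: electronic energy, B3LYP-D3(BJ)/def2-SVP, the gas phase, with a barrier measured from the separated molecules.

The calculation gives a barrier of 9.5 kcal/mol in electronic energy above the separated molecules at B3LYP-D3(BJ)/def2-SVP in the gas phase. The first single point supplies a barrier of 16.8 kcal/mol in electronic energy above the separated molecules at B3LYP/6-31G(d)//B3LYP-D3(BJ)/def2-SVP in the gas phase. The second brings a barrier of 8.1 kcal/mol in electronic energy above the separated molecules at PBE0-D3(BJ)/def2-SVP//B3LYP-D3(BJ)/def2-SVP in the gas phase. The third yields a barrier of 15.5 kcal/mol in electronic energy above the separated molecules at M06-2X/def2-TZVP//B3LYP-D3(BJ)/def2-SVP in the gas phase.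

Now the energy of the whole step, from the two reactants to the product. The optimisation level itself assigns a reaction energy that comes to -39.2 kcal/mol in electronic energy between the separate, relaxed molecules of the two sides at B3LYP-D3(BJ)/def2-SVP in the gas phase. The first single point supplies a reaction energy that comes to -31.0 kcal/mol in electronic energy between the separate, relaxed molecules of the two sides at B3LYP/6-31G(d)//B3LYP-D3(BJ)/def2-SVP in the gas phase. The second brings a reaction energy that comes to -47.5 kcal/mol in electronic energy between the separate, relaxed molecules of the two sides at PBE0-D3(BJ)/def2-SVP//B3LYP-D3(BJ)/def2-SVP in the gas phase. The third yields a reaction energy that comes to -38.1 kcal/mol in electronic energy between the separate, relaxed molecules of the two sides at M06-2X/def2-TZVP//B3LYP-D3(BJ)/def2-SVP in the gas phase.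

Each barrier can now be set against the one at the geometry's own level. In electronic energy in the gas phase, the change from B3LYP-D3(BJ)/def2-SVP to B3LYP/6-31G(d)//B3LYP-D3(BJ)/def2-SVP raises the barrier, counted from the separated molecules, by 7.3 kcal/mol. For the second single point, in electronic energy in the gas phase, the change from B3LYP-D3(BJ)/def2-SVP to PBE0-D3(BJ)/def2-SVP//B3LYP-D3(BJ)/def2-SVP lowers the barrier, counted from the separated molecules, by 1.4 kcal/mol. For the third, in electronic energy in the gas phase, the change from B3LYP-D3(BJ)/def2-SVP to M06-2X/def2-TZVP//B3LYP-D3(BJ)/def2-SVP raises the barrier, counted from the separated molecules, by 6.0 kcal/mol.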